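Question: for the cycloaddition `CC(=O)[C:8]#[N+:4][N-:1]C.Cl[C:7]#[CH:6]>>CC(=O)[c:8]1[n:4][n:1](C)[cH:6][c:7]1Cl`, follow the changing bonds along the computed path and state where the transition state lies, how the two new bonds stand there, and how high the barrier is.

Start from the structures as drawn. The first reactant, `CC(=O)[C:8]#[N+:4][N-:1]C`, is a chain of three reacting atoms. C8 carries an acetyl group and is drawn with a triple bond to N4, which bears the formal positive charge. N4 is joined in turn to N1, which bears the formal negative charge and a methyl group. The second reactant, `Cl[C:7]#[CH:6]`, is an alkyne. Its carbon C7 carries the chlorine atom, and its other carbon, C6, carries a hydrogen atom. In the product, `CC(=O)[c:8]1[n:4][n:1](C)[cH:6][c:7]1Cl`, these atoms are members of a five-membered ring, with the acetyl group and the chlorine atom on neighbouring ring carbons and the methyl group still on nitrogen.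

Comparing the two sides gives the list of changes. C8-C7 forms, which joins the acetyl-bearing carbon to the chlorine-bearing carbon. N1-C6 forms, which joins the methylated nitrogen to the alkyne carbon that has the hydrogen. The bonds C8-N4 and C7-C6 are drawn as triple bonds in the reactants and as ring bonds in the product.

Three things are open. Where on the path does the transition state lie? How do C8-C7 and N1-C6 compare at that point? How high is the barrier?

Two conventions are needed for the walk along the path. For the energies, unless something else is named, an energy here is an electronic energy at B3LYP-D3(BJ)/def2-SVP in the gas phase, and a barrier is counted from the complex of the two partners. For the bonds, the bond orders are of Wiberg's kind, in the IAO basis.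

Begin at the reactant end and look at the two gaps between the partners, from C8 to C7 and from N1 to C6. In the calculation, at 2% of the stretch of the path in which the bonds change the electronic energy at B3LYP-D3(BJ)/def2-SVP in the gas phase is 9.3 kcal/mol above the complex of the two partners, with C8-C7 at 2.57 Å (bond order 0.08), N1-C6 at 2.59 Å (0.07).

The next thing to locate is the top of the profile. According to the computed path, the transition state comes at 19% of the stretch of the path in which the bonds change. On its character, judged by how far the bond changes have come, the transition state is early. On the two new bonds, at the transition state, C8-C7 and N1-C6 are about equally far along.

Now move past the top toward the ring and look at the same two distances again, this time with the sign of the energy in mind. Here at 51% of the stretch of the path in which the bonds change the electronic energy at B3LYP-D3(BJ)/def2-SVP in the gas phase is 11.7 kcal/mol below the complex of the two partners, with C8-C7 at 1.82 Å (bond order 0.78), N1-C6 at 2.15 Å (0.60).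

Does the profile show any pause between the reactant complex and the ring? For its form, the path runs in one stage.

What remains is the height of the climb. The path's own top corresponds to a barrier in electronic energy above the complex of the two partners at B3LYP-D3(BJ)/def2-SVP in the gas phase that comes to 11.8 kcal/mol. A single-point energy on the same geometries yields a barrier in electronic energy above the complex of the two partners at ωB97M-V/def2-TZVP//B3LYP-D3(BJ)/def2-SVP in the gas phase that comes to 13.3 kcal/mol.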